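Here is the step for today: `F[C@H:7]([CH:2]=[CH2:3])[CH2:9][C:4](Cl)=[CH2:8]>>F/[CH:7]=[CH:2]/[CH2:3][CH2:8][C:4](Cl)=[CH2:9]`. Which groups sit on the reacting atoms? On the left, C7 carries the fluorine, and it is bonded to C2, the inner carbon of a vinyl group that ends in C3. C4 carries the chlorine, and its double bond runs out to the methylene end C8. The methylene C9 links C7 to C4.

What has to change? C3-C8 forms and C7-C9 breaks. C2-C7 rises to a double bond, and C9-C4 rises to a double bond. C3-C2 drops to a single bond, and C4-C8 drops to a single bond. You will see that the fluorine stays on C7 and the chlorine stays on C4. As drawn, from left to right, this step is a Cope rearrangement.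

Where do the structures come from? The saddle point and the minima on both sides were optimised at B3LYP-D3(BJ)/def2-SVP. At the saddle point the reacting atoms form a ring of six atoms, in a chair. Every other level you will meet today is a single point on those geometries.

So what is open? How high is the barrier at each level, what reaction energy does each level give, and how far apart do the barriers lie? For the numbers, take this convention: the setting, unless another is named: electronic energy, B3LYP-D3(BJ)/def2-SVP, the gas phase, with a barrier measured from the reactant at its lowest located minimum. You begin with a 32.0 kcal/mol barrier above the reactant at its lowest located minimum, in electronic energy at B3LYP-D3(BJ)/def2-SVP in the gas phase.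

Now take the single points one at a time. The next calculation gives a 33.8 kcal/mol barrier above the reactant at its lowest located minimum, in electronic energy at B3LYP/def2-SVP//B3LYP-D3(BJ)/def2-SVP in the gas phase. After that you have a 33.2 kcal/mol barrier above the reactant at its lowest located minimum, in electronic energy at M06-2X/6-31G(d)//B3LYP-D3(BJ)/def2-SVP in the gas phase. The last single point brings a 36.9 kcal/mol barrier above the reactant at its lowest located minimum, in electronic energy at ωB97M-V/def2-TZVP//B3LYP-D3(BJ)/def2-SVP in the gas phase.

What about the two ends of the step? Your starting point here is a reaction energy that comes to -0.2 kcal/mol between the reactant and the product, each at its lowest located minimum, in electronic energy at B3LYP-D3(BJ)/def2-SVP in the gas phase. In the same order as before, the single points give a reaction energy that comes to 0.2 kcal/mol between the reactant and the product, each at its lowest located minimum, in electronic energy at B3LYP/def2-SVP//B3LYP-D3(BJ)/def2-SVP in the gas phase. Next comes a reaction energy that comes to 0.2 kcal/mol between the reactant and the product, each at its lowest located minimum, in electronic energy at M06-2X/6-31G(d)//B3LYP-D3(BJ)/def2-SVP in the gas phase. The last entry is a reaction energy that comes to 0.6 kcal/mol between the reactant and the product, each at its lowest located minimum, in electronic energy at ωB97M-V/def2-TZVP//B3LYP-D3(BJ)/def2-SVP in the gas phase.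

Now go back to the barriers and set each single point against the one you began with, keeping the same order. From B3LYP-D3(BJ)/def2-SVP to B3LYP/def2-SVP//B3LYP-D3(BJ)/def2-SVP the barrier, counted from the reactant at its lowest located minimum, rises by 1.8 kcal/mol; both barriers are in electronic energy in the gas phase. For the next one, from B3LYP-D3(BJ)/def2-SVP to M06-2X/6-31G(d)//B3LYP-D3(BJ)/def2-SVP the barrier, counted from the reactant at its lowest located minimum, rises by 1.2 kcal/mol; both barriers are in electronic energy in the gas phase. And for the last, from B3LYP-D3(BJ)/def2-SVP to ωB97M-V/def2-TZVP//B3LYP-D3(BJ)/def2-SVP the barrier, counted from the reactant at its lowest located minimum, rises by 4.9 kcal/mol; both barriers are in electronic energy in the gas phase.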